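`CO[C:6](=O)[C@:8]1(C)[CH:2]=[CH:7][C:3](OC(C)C)=[CH:1]1`

One bond has to be made, C6-C2, and one has to be broken, C6-C8, in the reaction `CO[C:6](=O)[C@:8]1(C)[CH:2]=[CH:7][C:3](OC(C)C)=[CH:1]1>>CO[C:6](=O)[C@H:2]1[C:8](C)=[CH:1][C:3](OC(C)C)=[CH:7]1`. The ring on both sides has five members: C8, C2, C7, C3 and C1. On the left, C8 carries a methyl group and the ester group, whose carbonyl carbon is C6, and C3 carries the isopropoxy group. C8 has no hydrogen, while C2, C7 and C1 have one each. C2 is the ring neighbour of C8, so the ester group moves from one ring atom to the next and stays whole. On the right, C2 holds the ester group and its hydrogen, the methyl group is still on C8, and the isopropoxy group is still on C3.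

The double bonds of the ring change places as well: C8-C1 and C7-C3 rise to double bonds, and C2-C7 and C3-C1 drop to single bonds. The step drawn here, read from left to right, is a [1,5]-sigmatropic shift of an acyl group around a cyclopentadiene ring.

The atom to watch is C6, the one atom that both changing bonds share. Its distances to C2 and C8 are the lengths to follow, beside the energy. Unless something else is named, an energy here is an electronic energy at B3LYP-D3(BJ)/def2-SVP in the gas phase, and a barrier is counted from the minimum at the reactant end of the path. Charges are IAO charges and bond orders are Wiberg bond orders in the IAO basis. How far does C6 stand from C2 and from C8 near the start of the stretch, and what is the energy there? At 1% of the stretch of the path in which the bonds change the electronic energy at B3LYP-D3(BJ)/def2-SVP in the gas phase is 6.9 kcal/mol above the minimum at the reactant end of the path, with C6-C2 at 2.24 Å (bond order 0.06), C6-C8 at 1.57 Å (0.86).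

Where does the transition state lie on the way of C6 from C8 to C2? The transition state lies at 49% of the stretch of the path in which the bonds change. How far have the bond changes come there? Judged by how far the bond changes have come at the transition state, 48% on average (under 40% early, over 60% late), the transition state is central; the per cent of the stretch says where it lies on the way, which is another measure.

How high does the transition state stand above the reactant end? The calculation finds a barrier in electronic energy above the minimum at the reactant end of the path at B3LYP-D3(BJ)/def2-SVP in the gas phase that comes to 25.4 kcal/mol. Beside it stands a barrier in electronic energy above the minimum at the reactant end of the path at ωB97M-V/def2-TZVP//B3LYP-D3(BJ)/def2-SVP in the gas phase that comes to 28.4 kcal/mol. Along the path the bonds change in one stage.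

What do C6-C2 and C6-C8 look like near the close of the stretch, with the ester group on C2? At 97% of the stretch of the path in which the bonds change the electronic energy at B3LYP-D3(BJ)/def2-SVP in the gas phase is 2.5 kcal/mol above the minimum at the reactant end of the path, with C6-C2 at 1.56 Å (bond order 0.88), C6-C8 at 2.25 Å (0.06). At 97% of that stretch the path is not yet at its end: the energy there lies 9.9 kcal/mol above the minimum at the product end of the path. For the whole step the calculation has a reaction energy of -7.4 kcal/mol in electronic energy between the minima at the two ends of the path at B3LYP-D3(BJ)/def2-SVP in the gas phase.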